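What has to be known about the step drawn as `CN=[C:9]=[N:2]C.COC(OC)[C:6](=[O:8])[OH:1]>>C/N=[C:9](/[NH:2]C)[O:8][C:6](C(OC)OC)=[O:1]`? The forecaster reasoned that H1 would shuttle within one cyclic arrangement and that no charge would need to stay separated. The step drawn here, read from left to right, is an addition of a carboxylic acid to a carbodiimide over a ring of six, giving the O-acylisourea. Partner A is `CN=[C:9]=[N:2]C`, which bears N2 and C9, and partner B is `COC(OC)[C:6](=[O:8])[OH:1]`, which bears O1, H1, C6 and O8.

Start with what the drawing settles. C6 carries O8 through a double bond and O1 through a single bond, and O1 carries H1. C9 stands between two nitrogens, one of which is N2, and each nitrogen bears a methyl group. Across the arrow N2-H1 and C9-O8 form, while O1-H1 breaks. N2-C9 drops to a single bond, O8-C6 drops to a single bond, and C6-O1 rises to a double bond.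

The drawing gives no height and no distances, so the forecaster had to reason toward them. The forecaster thought that O8 reaching C9 while H1 still stood close to O1 would raise the barrier. The forecaster argued that the two methoxy groups should ease the proton transfer. It reasoned that the methyl groups would leave C9 open to the oxygen. The forecaster assumed that the starting complex would already have paid for some of the organisation. From these considerations it inferred a definite free energy barrier above that complex. At the transition state C9-O8 should be partly formed and still long. The proton should sit between the two heteroatoms, with N2-H1 partly made. The forecaster judged that the transition state would be central because bonding at carbon would be incomplete while the proton stood roughly midway.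

Each of these items now needs its number. Does the path pause anywhere on the way? The path has a single stage, and its saddle point has a single imaginary frequency of 399i cm-1.

How high is the climb? Barriers are counted from the complex of the two partners; unless something else is named they are given in free energy (low modes after Grimme, 1 M), in the gas phase, at ωB97M-V/def2-TZVP//B3LYP-D3(BJ)/def2-SVP. The calculation puts before the partners a 15.1 kcal/mol barrier in free energy (low modes after Grimme, 1 M) above the complex of the two partners at ωB97M-V/def2-TZVP//B3LYP-D3(BJ)/def2-SVP in the gas phase. The blind forecast of 21.0 kcal/mol for the barrier in free energy (low modes after Grimme, 1 M) above the complex of the two partners at ωB97M-V/def2-TZVP//B3LYP-D3(BJ)/def2-SVP in the gas phase was 5.9 kcal/mol too high. What waits at the far end? The path closes with a reaction energy in free energy (low modes after Grimme, 1 M) between the minima at the two ends of the path at ωB97M-V/def2-TZVP//B3LYP-D3(BJ)/def2-SVP in the gas phase that comes to -5.2 kcal/mol.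

What does reaching the saddle geometry cost each partner? The electronic distortion energy of partner A at B3LYP-D3(BJ)/def2-SVP in the gas phase, 13.9 kcal/mol, is smaller than that of partner B, 44.2 kcal/mol. Set against that cost stands an electronic interaction energy of -58.5 kcal/mol between the two distorted partners at the transition state at B3LYP-D3(BJ)/def2-SVP in the gas phase.

Where do the atoms stand at that point? The breaking bond starts from O1-H1 at 1.00 Å at the reactant end of the path and reaches O1-H1 at 1.38 Å at the transition state. Next comes the bond to nitrogen, which ends the path with N2-H1 at 1.02 Å at the product end of the path and has N2-H1 at 1.15 Å at the transition state in the optimised structure. The forecast of 1.30 Å for N2-H1 was 0.15 Å too long. The carbon-oxygen contact remains to be examined. The computed geometry has C9-O8 at 2.13 Å, and the path ends with C9-O8 at 1.42 Å at the product end of the path. The blind forecast of 1.90 Å for C9-O8 at the transition state was 0.23 Å too short.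

Distances alone leave open how far each bond has changed, so a second measure is needed. By bond order is meant the Wiberg bond order in the IAO basis, by charge the IAO charge, at B3LYP-D3(BJ)/def2-SVP. O1-H1 stands at 62% of its change in bond order at the transition state, and N2-H1 stands at 61% of its change in bond order. For the remaining bond, C9-O8 stands at 23% of its change in bond order. Around C6 the optimised structure has a bond order of 1.45 for C6-O1 and a bond order of 1.47 for O8-C6. What moves in the imaginary mode? Of the stretching of the three forming and breaking bonds in the imaginary mode, O1-H1 makes up 54%. And across all three bonds? The three forming and breaking bonds have made 49% of their change in bond order on average at the transition state. The blind forecast that the transition state would be central holds: the saddle point is central.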